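The bonds to be made and broken can be read from the labelled reaction `C1CC1[N+:9](=[CH2:3])[O-:7].NC(=O)[CH:8]=[CH2:6]>>NC(=O)[C@@H:8]1[O:7][N:9](C2CC2)[CH2:3][CH2:6]1`. As drawn, from left to right, this step is a 1,3-dipolar cycloaddition of a nitrone to an alkene. Two bonds form, C3-C6 and O7-C8, and none of the drawn bonds breaks. In the same step C3-N9 drops to a single bond and C6-C8 drops to a single bond. The nitrone `[CH2:3]=[N+:9]([O-:7])C1CC1` is built around N9, which carries a formal positive charge and three substituents: the cyclopropyl ring, O7 with a formal negative charge, and the methylene end C3, joined to N9 by the double bond. The three atoms C3, N9 and O7 form a chain whose ends, C3 and O7, are the atoms that take up new bonds. The cyclopropyl ring stays on N9 and takes no part in the bond changes. The alkene `[CH2:6]=[CH:8]C(N)=O` has two different carbons. C6 is a methylene end with two hydrogens and no substituent. C8 bears one hydrogen and the primary amide group, attached through its carbonyl carbon. The pairing as drawn puts the carbon end of the nitrone on the methylene end of the alkene, and the oxygen end of the nitrone on the carbon that bears the amide group. The transition state is exo, with the amide carbonyl group s-cis to the reacting C6-C8 double bond, and at this saddle point the reacting atoms form a ring of five atoms. The product `NC(=O)[C@H:8]1[CH2:6][CH2:3][N:9](C2CC2)[O:7]1` holds a new saturated five-membered ring of O7, N9, C3, C6 and C8, and the two formal charges are gone: N9 is a neutral nitrogen bearing O7, C3 and the cyclopropyl ring, C3 and C6 are methylene groups, and C8 is a stereocentre bearing O7, C6, the amide group and one hydrogen. Barriers from the complex of the two partners, in electronic energy, in the gas phase, on geometries optimised at B3LYP-D3(BJ)/def2-SVP. From the separated molecules this step's barrier at B3LYP-D3(BJ)/def2-SVP reads 1.6 kcal/mol; they first bind to a complex 9.8 kcal/mol below them, and from that complex the barriers here are counted. The depth of the complex is no sharp number here: in a double-zeta basis close partners borrow each other's basis functions, and that lowers both the complex and the transition state by a few kcal/mol against the separated molecules. At B3LYP-D3(BJ)/def2-SVP this step's barrier is 11.4 kcal/mol, at ωB97M-V/def2-TZVP 14.9 kcal/mol: a move by +3.5 kcal/mol. In its class, 386 steps computed alike, the same change comes to +2.8 kcal/mol in the median and to between +1.4 kcal/mol and +4.1 kcal/mol in eight of ten: this step lies inside that span. In eight of ten or more of these steps the class's median, added to the barrier at B3LYP-D3(BJ)/def2-SVP, gave the barrier at ωB97M-V/def2-TZVP to within 1.4 kcal/mol: on a next step of the class computed alike allow for that much. For this step the sum is 14.2 kcal/mol and the barrier at ωB97M-V/def2-TZVP 14.9 kcal/mol: 0.7 kcal/mol apart, within the allowance; with nothing added the two barriers lie 3.5 kcal/mol apart; this step is itself among the 386 steps counted.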